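As drawn, the two reactions share one partner, `O=C/[CH:4]=[CH:6]/Cl`, in which C4 carries the aldehyde group and C6 carries a chlorine atom. The five-membered ring on the other side is `C[C:1]1=[CH:8]C[CH:9]=[CH:2]1` in the methyl member and `Cl[C:1]1=[CH:8]C[CH:9]=[CH:2]1` in the chloro member. In that ring C1 is double-bonded to C8 and C2 to C9, while C1 and C2 are joined by a single bond. Two bonds form, C8-C4 and C9-C6. C4-C6, C8-C1 and C2-C9 each drop to a single bond, and C1-C2 rises to a double bond. The whole difference between the members is the group on C1: methyl in one, chlorine in the other. C1 forms no new bond to the partner, yet it stands directly beside C8, which does.

The forecaster reasoned that the methyl group would be a clean donor and would raise the diene's filled frontier orbital. That should narrow the gap to the enal's empty orbital and lower the barrier. The forecaster expected the chlorine atom to pull electron density away inductively and to return only a little through its lone pairs. On balance that would leave the diene less nucleophilic than in the methyl case. The forecaster judged the two groups comparable in size next to the forming bond, and it assumed that electronic activation would decide. The forecaster expected the methyl member to have the lower barrier, and it guessed the size of the gap too.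

What follows is electronic energy at ωB97M-V/def2-TZVP on geometries from B3LYP-D3(BJ)/def2-SVP in the gas phase wherever nothing else is named, with each barrier counted from the separated molecules. On the order of the two barriers, the blind forecast that the methyl member would have the lower barrier holds: the barrier in electronic energy above the separated molecules at ωB97M-V/def2-TZVP//B3LYP-D3(BJ)/def2-SVP in the gas phase for the methyl member, 12.2 kcal/mol, is lower than that for the chloro member, 14.2 kcal/mol. The barrier in electronic energy above the separated molecules at ωB97M-V/def2-TZVP//B3LYP-D3(BJ)/def2-SVP in the gas phase of the chloro member lies 2.0 kcal/mol above that of the methyl member. As to the size of that gap, the blind forecast of 2.5 kcal/mol for the gap by which the methyl member would lie below the other, both barriers taken in electronic energy above the separated molecules at ωB97M-V/def2-TZVP//B3LYP-D3(BJ)/def2-SVP in the gas phase, came out 0.5 kcal/mol too large, which counts as a hit.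

The transition states come next. The varied group stands on C1, beside C8. The forming bond at C8 is C8-C4, and the one at the other end of the diene is C9-C6. How far has each of them come in each member? By bond order is meant the Wiberg bond order in the IAO basis, by charge the IAO charge, at B3LYP-D3(BJ)/def2-SVP. At the transition state of the methyl member, C8-C4 is less advanced than C9-C6. At the transition state of the chloro member, C9-C6 is further along than C8-C4. The transition state is early in both members.

How evenly do the two forming bonds advance across the two members? The synchronicity at the transition state of the chloro member, 0.66, is larger than that at the transition state of the methyl member, 0.53. Beyond that, the two members are about the same in the mean share of their change in bond order that the two forming bonds have made, the charge on C8, the charge on C9, the charge on C4 and the charge on C6, all at the transition state.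

Where does the step end? The reaction energy in electronic energy between the separate, relaxed molecules of the two sides at ωB97M-V/def2-TZVP//B3LYP-D3(BJ)/def2-SVP in the gas phase for the methyl member, -31.8 kcal/mol, and that for the chloro member, -31.0 kcal/mol, are about the same.

A second pair of barriers comes from the method that supplied the geometries: the barrier in electronic energy above the separated molecules at B3LYP-D3(BJ)/def2-SVP in the gas phase for the methyl member, 5.3 kcal/mol, is lower than that for the chloro member, 7.7 kcal/mol.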